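What barrier and what reaction energy do the levels of theory at hand give for the step `C/[CH:10]=[CH:1]\CC#N.C1CC1[C:2](=[O:4])[O:3][OH:5]>>C[C@H:10]1[C@@H:1](CC#N)[O:5]1.C1CC1[C:2]([OH:4])=[O:3]`?

Three bonds have to form, C10-O5, C1-O5 and H5-O4, and two have to break, O5-H5 and O5-O3. O5 thus passes from the peracid `[O:4]=[C:2]([O:3][OH:5])C1CC1` to the alkene `C/[CH:10]=[CH:1]\CC#N`, where C10 carries the methyl group and C1 the cyanomethyl group. H5 passes from O5 to O4 within the peracid's own fragment. In the drawing, C10-C1 drops to a single bond, C2-O4 drops to a single bond and O3-C2 rises to a double bond. The product `C[C@@H]1O[C@@H]1CC#N` carries a three-membered ring with one oxygen in it, and the other product is the acid `[O:3]=[C:2]([OH:4])C1CC1`. The cyclopropyl group on C2 carries none of the changing bonds. The step drawn here, read from left to right, is an epoxidation of an alkene by a peracid (the Prilezhaev reaction).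

The saddle point of this step and the minima on both sides were optimised at B3LYP-D3(BJ)/def2-SVP in gas phase. B3LYP-D3(BJ)/6-31G(d) and ωB97X-D/def2-TZVP enter as single points on those structures. How high is the barrier at the level of the optimisation? What does each single point give for this saddle point? How far, and in which direction, does each stand from the level of the optimisation?

Energies are given in electronic energy at B3LYP-D3(BJ)/def2-SVP in the gas phase and a barrier is counted from the separated molecules, unless something else is named. The calculation finds for the step a barrier that comes to 11.5 kcal/mol in electronic energy above the separated molecules at B3LYP-D3(BJ)/def2-SVP in the gas phase. The first single point, with the basis set alone different, brings a barrier that comes to 10.4 kcal/mol in electronic energy above the separated molecules at B3LYP-D3(BJ)/6-31G(d)//B3LYP-D3(BJ)/def2-SVP in the gas phase. The second single point, with another functional and another basis set, delivers a barrier that comes to 23.1 kcal/mol in electronic energy above the separated molecules at ωB97X-D/def2-TZVP//B3LYP-D3(BJ)/def2-SVP in the gas phase.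

Now the two sides of the step as separate molecules. The step as a whole comes out with a -50.1 kcal/mol reaction energy in electronic energy between the separate, relaxed molecules of the two sides at B3LYP-D3(BJ)/def2-SVP in the gas phase. The first single point returns a -48.2 kcal/mol reaction energy in electronic energy between the separate, relaxed molecules of the two sides at B3LYP-D3(BJ)/6-31G(d)//B3LYP-D3(BJ)/def2-SVP in the gas phase. The second single point returns a -52.9 kcal/mol reaction energy in electronic energy between the separate, relaxed molecules of the two sides at ωB97X-D/def2-TZVP//B3LYP-D3(BJ)/def2-SVP in the gas phase.

What remains is the barrier of each single point set against the level of the optimisation, in the same order. Going from B3LYP-D3(BJ)/def2-SVP to B3LYP-D3(BJ)/6-31G(d)//B3LYP-D3(BJ)/def2-SVP, in electronic energy in the gas phase, lowers the barrier, counted from the separated molecules, by 1.1 kcal/mol. For the second single point, going from B3LYP-D3(BJ)/def2-SVP to ωB97X-D/def2-TZVP//B3LYP-D3(BJ)/def2-SVP, in electronic energy in the gas phase, raises the barrier, counted from the separated molecules, by 11.6 kcal/mol.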